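`FC(F)(F)[C+]([CH:6]=[CH2:2])[C:3](Cl)=[CH2:9]`

Student: Which bonds change as this cation closes, and how far apart do its barriers lie between two kinds of calculation?

Tutor: Begin with the groups at the reacting atoms, which the drawing gives directly: a chlorine atom stands on C3, and a trifluoromethyl group stands on the carbon next to C3, in `FC(F)(F)[C+]([CH:6]=[CH2:2])[C:3](Cl)=[CH2:9]>>FC(F)(F)C1=[C:3](Cl)[CH2:9][CH2:2][CH+:6]1`. As drawn, from left to right, this step is a 4 pi electrocyclic ring closure of a pentadienyl cation.

Now read the reactant carefully. It is an open chain of five carbons with a formal positive charge on the central carbon, the one bearing the trifluoromethyl group. That central carbon carries two arms. One arm is C6 and C2, joined by a double bond: C6 bears one hydrogen, and C2 is a methylene end. The other arm is C3 and C9, also joined by a double bond: C3 bears the chlorine, and C9 is a methylene end. Between the two ends lie three carbons: C6, the central carbon and C3. The chain carries no other substituent, and its two termini are C2 and C9.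

Four bonds change. C2-C9 forms, joining the two methylene ends. C2-C6 drops to a single bond. C3-C9 drops to a single bond. The bond between C3 and the central carbon rises to a double bond. No atom is lost, so reactant and product are isomeric cations.

What is new in the product is a ring of five carbons, with C2 and C9 as neighbouring methylene groups in it. C3 now has a double bond to the carbon bearing the trifluoromethyl group, and the formal positive charge stands on C6, which bears one hydrogen.

Electronic energies in the gas phase, barriers from the reactant at its lowest located minimum; both levels on geometries from B3LYP-D3(BJ)/def2-SVP. From B3LYP/def2-SVP to B3LYP-D3(BJ)/def2-SVP this step's barrier goes from 1.6 kcal/mol to 1.3 kcal/mol: by -0.3 kcal/mol. The class's own record, 188 steps computed alike: a median move of -1.3 kcal/mol, eight of ten from -2.4 kcal/mol to -0.2 kcal/mol: this step lies inside that span. The barrier at B3LYP/def2-SVP with the class's median added came within 1.1 kcal/mol of the barrier at B3LYP-D3(BJ)/def2-SVP in eight of ten or more of these steps: allow for as much on a next step of the class. For this step the sum is 0.3 kcal/mol and the barrier at B3LYP-D3(BJ)/def2-SVP 1.3 kcal/mol: 1.0 kcal/mol apart, within the allowance; with nothing added the two barriers lie 0.3 kcal/mol apart; this step is one of the 188 steps counted.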